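Draw the reactant, `C[Si](C)(C)C[C@@H:9]1[CH2:6][O:1][C:2]1=O`, and a synthetic chemist sees a lactone with a four-membered ring. The ring runs C2, O1, C6, C9 and back to C2. C2 is the carbonyl carbon, O1 is the ring oxygen, C6 is a plain methylene, and C9 carries one hydrogen and a trimethylsilylmethyl group. That silicon-bearing side chain stays out of the list of bonds that change. The step yields two molecules: the ketene `C[Si](C)(C)C[CH:9]=[C:2]=O`, which keeps the side chain, and formaldehyde, `[CH2:6]=[O:1]`. C9-C6 breaks and O1-C2 breaks. C9-C2 rises to a double bond, and C6-O1 rises to a double bond. No hydrogen moves.

The forecaster reasoned that this step would cost energy overall. It reasoned that a carbon-carbon and a carbon-oxygen sigma bond would be exchanged for two pi bonds, which should be a poor trade. Opening the small ring should pay back part of that cost, but it should not pay back all of it. The forecaster thought that the addition of a ketene to an aldehyde would need a climb of its own. The barrier should then be that climb added to the energy cost of the fragmentation.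

Some bookkeeping comes before any energy. What follows is electronic energy at ωB97M-V/def2-TZVP on geometries from B3LYP-D3(BJ)/def2-SVP in the gas phase wherever nothing else is named, with each barrier counted from the reactant at its lowest located minimum. In the calculation, the lactone faces a barrier in electronic energy above the reactant at its lowest located minimum at ωB97M-V/def2-TZVP//B3LYP-D3(BJ)/def2-SVP in the gas phase that comes to 60.4 kcal/mol. The blind forecast of 52.0 kcal/mol for the barrier in electronic energy above the reactant at its lowest located minimum at ωB97M-V/def2-TZVP//B3LYP-D3(BJ)/def2-SVP in the gas phase lies 8.4 kcal/mol under the calculated value. Once ketene and formaldehyde stand apart, the books close on a reaction energy in electronic energy between the separate, relaxed molecules of the two sides at ωB97M-V/def2-TZVP//B3LYP-D3(BJ)/def2-SVP in the gas phase that comes to 39.2 kcal/mol. For the balance of the whole step, the blind forecast of 27.0 kcal/mol for the reaction energy in electronic energy between the separate, relaxed molecules of the two sides at ωB97M-V/def2-TZVP//B3LYP-D3(BJ)/def2-SVP in the gas phase lies 12.2 kcal/mol under the calculated value.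

The count can also start where the path itself ends on the lactone side, and there we find a barrier in electronic energy above the minimum at the reactant end of the path at ωB97M-V/def2-TZVP//B3LYP-D3(BJ)/def2-SVP in the gas phase that comes to 60.4 kcal/mol.

Now hold the structures still and swap the method. With the saddle point and the minima on both sides kept as optimised at B3LYP-D3(BJ)/def2-SVP, the barrier in electronic energy above the reactant at its lowest located minimum in the gas phase comes to 56.1 kcal/mol at B3LYP-D3(BJ)/def2-SVP, 56.0 kcal/mol at B3LYP-D3(BJ)/6-31G(d), 64.0 kcal/mol at M06-2X/6-31G(d), 58.8 kcal/mol at PBE0-D3(BJ)/def2-TZVP and 60.4 kcal/mol at ωB97M-V/def2-TZVP. Changing only the basis set, going from B3LYP-D3(BJ)/def2-SVP to B3LYP-D3(BJ)/6-31G(d)//B3LYP-D3(BJ)/def2-SVP, in electronic energy in the gas phase, moves the barrier, counted from the reactant at its lowest located minimum, by 0.1 kcal/mol, which counts as about the same. Changing both functional and basis set, going from B3LYP-D3(BJ)/def2-SVP to M06-2X/6-31G(d)//B3LYP-D3(BJ)/def2-SVP, in electronic energy in the gas phase, raises the barrier, counted from the reactant at its lowest located minimum, by 7.9 kcal/mol. In the next swap of both, going from B3LYP-D3(BJ)/def2-SVP to PBE0-D3(BJ)/def2-TZVP//B3LYP-D3(BJ)/def2-SVP, in electronic energy in the gas phase, raises the barrier, counted from the reactant at its lowest located minimum, by 2.6 kcal/mol.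

Solvent comes last, in two media with two models each. Going from the gas phase to a conductor-like polarizable continuum model of toluene at B3LYP-D3(BJ)/def2-SVP, in electronic energy, moves the barrier, counted from the reactant at its lowest located minimum, by 0.2 kcal/mol, which counts as about the same, and going from the gas phase to the SMD (solvation model based on density) continuum model of toluene at B3LYP-D3(BJ)/def2-SVP, in electronic energy, moves the barrier, counted from the reactant at its lowest located minimum, by 0.4 kcal/mol, which counts as about the same. The second medium brings the same two models: going from the gas phase to a conductor-like polarizable continuum model of acetonitrile at B3LYP-D3(BJ)/def2-SVP, in electronic energy, moves the barrier, counted from the reactant at its lowest located minimum, by 0.3 kcal/mol, which counts as about the same, and going from the gas phase to the SMD (solvation model based on density) continuum model of acetonitrile at B3LYP-D3(BJ)/def2-SVP, in electronic energy, moves the barrier, counted from the reactant at its lowest located minimum, by 0.7 kcal/mol, which counts as about the same.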